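Student: How far does the barrier of this hydrogen transfer shift between two kinds of calculation on one set of geometries, and what should I allow for on the next step of its class?

Tutor: Let us begin with the drawing, `O=[CH:3][N:9]1C[CH:1](O)C1>>O=[CH:3][NH+:9]1C[C-:1](O)C1`, and with the groups at the reacting atoms: a hydroxyl group sits on C1, and a formyl group sits on N9. The steps of one class all share one pattern of changing bonds between the same elements; in this step a hydrogen-nitrogen bond forms and a carbon-hydrogen bond breaks; the members are steps that start from one molecule, taken from two public data sets and computed anew. Of a structure only the changing bonds, and which of them have an atom in common, decide on membership; 9 non-hydrogen atoms is the largest member's size. The reactant is a saturated four-membered ring of one nitrogen and three carbons. Two methylene groups link N9 to C1, and these two atoms share no bond in the drawing. Beside the hydroxyl group, C1 bears H1, its one hydrogen. The formyl carbon C3 bears one hydrogen and a doubly bonded oxygen, and N9 bears no hydrogen in the reactant. In this step H1 passes between these two ring atoms: the C1-H1 bond breaks and the N9-H1 bond forms. In the product N9 bears the former H1 and a formal positive charge, and C1 bears the hydroxyl group and a formal negative charge.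

Counted from the minimum at the reactant end of the path: electronic energies, gas phase, geometries from B3LYP-D3(BJ)/def2-SVP throughout. This step's barrier reads 90.1 kcal/mol at M06-2X/def2-TZVP and 90.2 kcal/mol at ωB97M-V/def2-TZVP, a move by +0.1 kcal/mol. Eight of ten of the 223 steps of its class computed alike show a move between -2.5 kcal/mol and 0.0 kcal/mol, with a median of -1.2 kcal/mol: this step lies over the upper end of that span. The allowance, 1.3 kcal/mol, is larger than the class's median move, -1.2 kcal/mol: on a next step of this class computed alike expect the barrier at ωB97M-V/def2-TZVP within 1.3 kcal/mol of the barrier at M06-2X/def2-TZVP with the median added, as in eight of ten or more of these steps; on a single step the median may bring the sum nearer or take it further off. If nothing is added, this step's barrier at M06-2X/def2-TZVP is 0.1 kcal/mol off the one at ωB97M-V/def2-TZVP; the class's median added gives a sum of 88.9 kcal/mol, 1.3 kcal/mol away: within the allowance; for this one step adding the median widens the miss; that allowance is the span's longer side from the median: a step can lie beyond the end nearer the median and within the allowance. This step is one of the 223 steps counted.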